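`C[C@@:8]1(Oc2ccccc2)[CH:7]=[CH:4][O:5]1`

A methyl group and a phenoxy group sit on C8, the one saturated carbon of the ring in `C[C@@:8]1(Oc2ccccc2)[CH:7]=[CH:4][O:5]1`. The molecule is a four-membered ring of three carbon atoms and one oxygen atom. Besides these two groups, C8 is bonded to the ring oxygen O5 and to the ring carbon C7. Its four partners are all different, and C8 is a stereogenic centre. Next to C8 stands C7, which carries one hydrogen atom and is joined by a double bond to C4. C4 also carries one hydrogen atom and is bonded to O5. The phenoxy oxygen stays outside the ring and takes no part in the bond changes as drawn. In the ring opening, O5-C8 breaks. In the same step, C7-C8 rises to a double bond, C4-C7 drops to a single bond and O5-C4 rises to a double bond. No new sigma connection appears between any two atoms, and no hydrogen atom moves. The product, `C/[C:8](Oc1ccccc1)=[CH:7]\[CH:4]=[O:5]`, is an open chain running from O5 through C4 and C7 to C8. O5 is now the oxygen of an aldehyde group, and C4 is its carbon, still bearing its hydrogen atom. C7 keeps its hydrogen atom and links the aldehyde carbon to C8. C8 still bears the methyl group and the phenoxy group, now as an alkene carbon. The stereogenic centre of the ring is gone, and the new double bond is stereogenic in its place. As drawn, the phenoxy group and the aldehyde group stand on opposite sides of that double bond.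

54 reactions that we have computed ourselves make up a card of this reaction's class: each, as drawn, a four-electron ring opening of a 2H-oxete, each with a path that joins its two ends; all of them are computed here along the path that forms the new stereogenic double bond in the (E) form, start from a 2H-oxete with two groups, one of them a methyl group, and have 10 to 16 non-hydrogen atoms in all. At ωB97M-V/def2-TZVP//B3LYP-D3(BJ)/def2-SVP in the gas phase, all energies are electronic; a barrier counts from the minimum at the reactant end of the path. The card's barriers have a median of 24.9 kcal/mol; eight of ten lie between 18.9 kcal/mol and 26.8 kcal/mol. The card's test on itself: each member is left out in turn and given the median of the others; the mean absolute error is 2.8 kcal/mol, and 56% of the estimates lie within two kcal/mol. Made without this reaction, the estimate is 24.9 kcal/mol. Calculated, the barrier is 14.7 kcal/mol. Against the card's middle eight tenths this barrier lies under the span's lower end. The estimate missed by 10.2 kcal/mol, too high; that is larger than the card's mean error of 2.8 kcal/mol. At the saddle point, O5-C8 measures 1.96 Å to 2.07 Å in eight of ten of the card's reactions, 1.98 Å by the card's estimate and 2.07 Å in the calculation. Judged by how far the bond changes have come, the transition state is late.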